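Six atoms carry every change in `CC(C)C/[CH:4]=[CH:5]/[CH2:7][O:9][C:6](C)=[CH2:1]`: C1, C6, O9, C7, C5 and C4, linked in that order as an open chain. C6 bears a methyl group, and C4 bears the isobutyl chain.

What must happen to reach `CC(C)C[C@@H:4]([CH2:1][C:6](C)=[O:9])[CH:5]=[CH2:7]`? C1-C4 forms and O9-C7 breaks. C6-O9 rises to a double bond, and so does C7-C5. C1-C6 drops to a single bond, and C5-C4 does likewise. At the transition state the reacting atoms form a ring of six atoms, and its shape is a boat.

How high is the saddle point, and how far does the answer depend on the way it is quoted? A convention comes before any value: the level is ωB97M-V/def2-TZVP//B3LYP-D3(BJ)/def2-SVP in the gas phase and the energies are given in electronic energy, unless something else is named; a barrier is counted from the reactant at its lowest located minimum.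

Under that convention the optimised structures yield a 36.1 kcal/mol barrier in electronic energy above the reactant at its lowest located minimum at ωB97M-V/def2-TZVP//B3LYP-D3(BJ)/def2-SVP in the gas phase.

What does zero-point energy do to this value? The calculation gives a 34.7 kcal/mol barrier in electronic energy with zero-point energy above the reactant at its lowest located minimum at ωB97M-V/def2-TZVP//B3LYP-D3(BJ)/def2-SVP in the gas phase. At the level of the geometry itself, going from electronic energy to electronic energy with zero-point energy at B3LYP-D3(BJ)/def2-SVP in the gas phase lowers the barrier, counted from the reactant at its lowest located minimum, by 1.4 kcal/mol.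

And the enthalpy? The thermal terms lead to a 34.4 kcal/mol barrier in enthalpy above the reactant at its lowest located minimum at ωB97M-V/def2-TZVP//B3LYP-D3(BJ)/def2-SVP in the gas phase.

Where does the free energy come out? With every vibration treated as harmonic, the step has a 35.9 kcal/mol barrier in free energy (harmonic, 1 atm) above the reactant at its lowest located minimum at ωB97M-V/def2-TZVP//B3LYP-D3(BJ)/def2-SVP in the gas phase.

Does the handling of soft vibrations matter? In the treatment after Grimme the entropy of each vibration lies between that of a harmonic oscillator and that of a free rotor, closer to the rotor the softer the vibration is, while zero-point energy and enthalpy stay harmonic. With it the computed value is a 35.4 kcal/mol barrier in free energy (low modes after Grimme, 1 atm) above the reactant at its lowest located minimum at ωB97M-V/def2-TZVP//B3LYP-D3(BJ)/def2-SVP in the gas phase.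

Does the standard state change anything for a step with one reactant and one product? The harmonic result is a 35.9 kcal/mol barrier in free energy (harmonic, 1 M) above the reactant at its lowest located minimum at ωB97M-V/def2-TZVP//B3LYP-D3(BJ)/def2-SVP in the gas phase, and the one with the rotor treatment is a 35.4 kcal/mol barrier in free energy (low modes after Grimme, 1 M) above the reactant at its lowest located minimum at ωB97M-V/def2-TZVP//B3LYP-D3(BJ)/def2-SVP in the gas phase.

What do other levels make of the same geometries? Set side by side, on the geometries optimised at B3LYP-D3(BJ)/def2-SVP, the saddle point's and those of the minima on both sides, the barrier in electronic energy above the reactant at its lowest located minimum in the gas phase comes to 29.7 kcal/mol at B3LYP-D3(BJ)/def2-SVP, 36.2 kcal/mol at M06-2X/6-311+G(d,p), 36.8 kcal/mol at ωB97X-D/def2-SVP, 35.9 kcal/mol at ωB97X-D/def2-TZVP and 36.1 kcal/mol at ωB97M-V/def2-TZVP.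

How does each stand against the level of the geometry? For one of them, going from B3LYP-D3(BJ)/def2-SVP to M06-2X/6-311+G(d,p)//B3LYP-D3(BJ)/def2-SVP, in electronic energy in the gas phase, raises the barrier, counted from the reactant at its lowest located minimum, by 6.5 kcal/mol. For another, going from B3LYP-D3(BJ)/def2-SVP to ωB97X-D/def2-SVP//B3LYP-D3(BJ)/def2-SVP, in electronic energy in the gas phase, raises the barrier, counted from the reactant at its lowest located minimum, by 7.1 kcal/mol. With the triple-zeta basis, going from B3LYP-D3(BJ)/def2-SVP to ωB97X-D/def2-TZVP//B3LYP-D3(BJ)/def2-SVP, in electronic energy in the gas phase, raises the barrier, counted from the reactant at its lowest located minimum, by 6.2 kcal/mol.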